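Start where nothing has yet changed, with two separate molecules. One is `CC(=O)[C:3]#[N+:6][O-:1]`: an acetyl group hangs on C3, C3 is drawn with a triple bond to N6, and N6 carries a formal positive charge beside the formal negative charge on O1. The other is `COC[CH:8]=[CH2:5]`: a terminal alkene in which C8 bears the methoxymethyl group and C5 is the methylene end. The product is `COC[C@H:8]1[C:3](C(C)=O)=[N:6][O:1][CH2:5]1`, a ring of five atoms as drawn, made of C8, C3, N6, O1 and C5.

What has to happen can be read from these drawings. C3-C8 forms and O1-C5 forms. In the drawings, C3-N6 goes from a triple to a double bond. C8-C5 drops to a single bond. The reacting atoms form a ring of five at the transition state.

A sceptic is not content with that list. How high is the climb? Where on the path does the top lie? Do the bonds change in one stage or in several? How far apart are the atoms of the two new bonds at a given point, and what does that point cost in energy?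

None of these questions can be put before the terms are fixed. For the bonds, by bond order is meant the Wiberg bond order in the IAO basis. For the energies, energies are given in electronic energy at B3LYP-D3(BJ)/def2-SVP in the gas phase, unless something else is named, and a barrier is counted from the complex of the two partners.

Take a point on the reactant side of the path and look at the two gaps, carbon to carbon and oxygen to carbon. In the calculation, 23% into the stretch of the path in which the bonds change, the electronic energy at B3LYP-D3(BJ)/def2-SVP in the gas phase stands at 14.8 kcal/mol above the complex of the two partners; C3-C8 is 2.37 Å long (bond order 0.16), O1-C5 is 2.42 Å long (0.13).

What has to be known next is where the top of the path stands. On this path the transition state comes at 37% of the stretch of the path in which the bonds change. How is that position to be judged against the bond changes themselves? Here judged by how far the bond changes have come, the transition state is early.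

Now the question of stages. Is there any pause between one bond change and another? According to the computed path, along the path the bonds change in one stage. For each new bond there is one marker to read. For the carbon-carbon bond, C3-C8 is half changed at 49% of the stretch of the path in which the bonds change. For the oxygen-carbon bond, O1-C5 is half changed at 57% of that stretch.

Then go beyond the top, toward the product end, and look again at the same two distances and at the energy relative to the starting complex. The computed path shows that 74% into the stretch of the path in which the bonds change, the electronic energy at B3LYP-D3(BJ)/def2-SVP in the gas phase stands at 1.6 kcal/mol below the complex of the two partners; C3-C8 is 1.77 Å long (bond order 0.81), O1-C5 is 1.93 Å long (0.65).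

What remains is the height of the climb itself, and whether one number is enough for it. The path's own geometry level yields a barrier in electronic energy above the complex of the two partners at B3LYP-D3(BJ)/def2-SVP in the gas phase that comes to 16.6 kcal/mol. A careful reader asks for a second opinion on the same geometries, and that second evaluation returns a barrier in electronic energy above the complex of the two partners at ωB97M-V/def2-TZVP//B3LYP-D3(BJ)/def2-SVP in the gas phase that comes to 19.7 kcal/mol.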